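`CS[CH:9]=[C:2]=O.CCO[CH:5]=[CH2:4]`

Note to self on this step, structures first. One partner is a ketene: C2 stands between C9 and the oxygen, double-bonded to both, and C9 carries one hydrogen and the methylthio group. The other partner is an enol ether: C5 carries one hydrogen and the ethoxy group, and C4 is the methylene end of its double bond. The reaction as drawn is `CS[CH:9]=[C:2]=O.CCO[CH:5]=[CH2:4]>>CCO[C@@H:5]1[C:2](=O)[C@@H:9](SC)[CH2:4]1`.

Now read the product atom by atom. C2 keeps its oxygen as a ketone and has C9 and C5 as its carbon neighbours. C4 is a methylene that links C9 to C5. Counting round from C2 through C9, C4 and C5 and back to C2 gives four atoms, so the product is a cyclobutanone. Two bonds join the partners: C9-C4 forms and C2-C5 forms. C9-C2 drops to a single bond, and C5-C4 drops to a single bond. The pairing is worth writing down: the methylene end of the enol ether is joined to the sulfur-bearing carbon, and the oxygen-bearing carbon is joined to the ketene's carbonyl carbon. So the methylthio and ethoxy groups stand on the two ring carbons flanking the ketone, and the methylene stands opposite the ketone carbon. The product as drawn has stereocentres at C5 and C9. Nothing leaves and no hydrogen moves: every atom of both partners is in the ring product or its side groups.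

Next question: how high is the barrier to this ring closure?

Each number in a solvent rests on single points at the gas-phase geometries, in electronic energy at B3LYP-D3(BJ)/def2-SVP, and is set against the gas phase; the barrier is counted from the complex of the two partners; up to 0.5 kcal/mol counts as about the same. The calculation assigns this step a barrier of 22.0 kcal/mol in the gas phase. With the conductor-like model, acetonitrile lowers the barrier by 2.0 kcal/mol; toluene lowers it by 1.1 kcal/mol. With SMD, acetonitrile lowers the barrier by 2.3 kcal/mol; toluene lowers it by 1.3 kcal/mol. For each solvent the two continuum models, the conductor-like one and SMD, give barriers within 0.5 kcal/mol of each other. By charge is meant the IAO charge. The labelled atoms as drawn are C2, the ketene carbon bearing the oxygen, C9, the ketene carbon bearing the methylthio group, C5, the enol ether carbon bearing the ethoxy group, and C4, its methylene end; at them C9-C4 and C2-C5 form, while C9-C2 and C5-C4 each drop to a single bond. At the transition state the labelled atoms bear 0.38 e less charge, signs aside, than at the reactant end of the path. In every 100 steps computed alike whose labelled atoms bear over 0.10 e less charge, signs aside, at the transition state, acetonitrile in the conductor-like model lowers the barrier in 31, raises it in 33 and leaves it about the same in 36: this step belongs to the 31 with the lower barrier; in SMD acetonitrile lowers this step's barrier.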